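`Fc1c(F)c(F)c([C@H:2]2[CH2:5][CH:4]=[N:9]2)c(F)c1F>>Fc1c(F)c(F)c(/[CH:2]=[N:9]/[CH:4]=[CH2:5])c(F)c1F`

`Fc1ccc([C@@H:2]2[CH2:5][CH:4]=[N:9]2)cc1>>Fc1ccc(/[CH:2]=[N:9]/[CH:4]=[CH2:5])cc1`

The two reactions shown share their class: either one, taken from left to right as drawn, is a four-electron ring opening of a 1-azetine.

In the pentafluorophenyl member and the 4-fluorophenyl member alike, the left-hand side is a four-membered ring of one nitrogen and three carbons, with an aryl group on one ring carbon. The labels are also shared: C2 bears the aryl group and one hydrogen and is bonded to C5 and N9, C5 is a methylene carbon bonded to C4, and C4 carries a double bond to N9. The right-hand side of each reaction is an open chain running C2, N9, C4, C5, with the aryl group on C2 at one end and a methylene end at C5. C5-C2 breaks, and the ring is gone from the right-hand side. No bond there joins a pair of atoms that was unbonded on the left-hand side. N9-C2 rises to a double bond, C5-C4 rises to a double bond, and C4-N9 drops to a single bond.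

The one group changed from member to member is the aryl group on C2. The pentafluorophenyl member has fluorine on all five free ring positions of that group, and the 4-fluorophenyl member has fluorine at the position para to C2 and hydrogen at the other four. On both sides of each reaction, this group is bonded directly to C2, an atom whose bonds change. Its fluorine atoms stand further off, on the ring carbons of the aryl group.

The structures of reactants and products were optimised once, at B3LYP-D3(BJ)/def2-SVP, and both levels use them; reaction energies are ranked with their signs, the more negative being the lower, and not ranked at 1.0 kcal/mol or less apart; neither the kind of energy nor the medium changes: each number is an electronic reaction energy in the gas phase; right-hand side less left-hand side, taken between the reactant and the product, each at its lowest located minimum: that is either member's reaction energy.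

The pentafluorophenyl member has a reaction energy of -7.9 kcal/mol at M06-2X/def2-TZVP, the 4-fluorophenyl member one of -12.0 kcal/mol: the 4-fluorophenyl member is lower in reaction energy by 4.1 kcal/mol.

The pentafluorophenyl member's reaction energy at ωB97M-V/def2-TZVP amounts to -5.5 kcal/mol, the 4-fluorophenyl member's to -9.6 kcal/mol: a difference of 4.1 kcal/mol, and the 4-fluorophenyl member lies lower.

Run the 4-fluorophenyl member's reaction forwards and the pentafluorophenyl member's backwards, on paper: the energy of that exchange is the 4-fluorophenyl member's reaction energy less the pentafluorophenyl member's.

The step from M06-2X/def2-TZVP to ωB97M-V/def2-TZVP changes the reaction energy of the pentafluorophenyl member by +2.4 kcal/mol and that of the 4-fluorophenyl member by +2.4 kcal/mol; the difference is -4.1 kcal/mol both times: unchanged to the tenth.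

The count for this class covers 399 pairs built from 336 reactions: a pair's difference changes by a median of 0.2 kcal/mol, against 2.1 kcal/mol for a reaction energy alone, both as sizes; in eight pairs out of ten the change is 0.6 kcal/mol or less; a lower member is named at M06-2X/def2-TZVP in 296 pairs; at ωB97M-V/def2-TZVP that member stays lower in 273, gives way in none, and the call is too close in 23; this pair was itself counted for the class.

If a further pair from the class is to be judged, take the difference as it stands at M06-2X/def2-TZVP and use that value at ωB97M-V/def2-TZVP: eight pairs out of ten stay within 0.6 kcal/mol; in 273 of the 296 ranked pairs the lower member stays the same; one reaction energy alone shifts by 2.1 kcal/mol in the median, at least double the 0.2 kcal/mol of a difference; what is measured is the change of level, not the error of either level.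

The rule holds exactly here: the difference is the same to the tenth at both settings; the ranking is the same both times: the 4-fluorophenyl member lies lower at M06-2X/def2-TZVP and at ωB97M-V/def2-TZVP.

How often such an estimate holds was counted on some computed cases of the class; for further cases it may hold less often.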